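The problem as it is set. The reaction is `C[CH:8]1[CH2:5][C:3](=O)C(=O)N[CH2:7]1>>C[CH:8]=[CH2:5].O=C1N[CH2:7][C:3]1=O`. How high is the barrier, and where does the saddle point stand between the two sides? The convention: what follows is electronic energy at B3LYP-D3/TZVP in the gas phase wherever nothing else is named, with each barrier counted from the reactant as the data set optimised it on its own. The energies are the RGD1 data set's own, at B3LYP-D3/TZVP; the set assigned the saddle point to this reaction with a trained classifier and reports no path followed from it at a DFT level; bond orders and charges are ours, at B3LYP-D3(BJ)/def2-SVP on the data set's geometries.

I read the structures before anything else. The reactant `C[CH:8]1[CH2:7]NC(=O)[C:3](=O)[CH2:5]1` is a six-membered ring. It holds one nitrogen and two neighbouring carbonyl groups. C3 is a ketone carbon. C5 is the methylene next to it. C8 bears the methyl group. C7 is the methylene between C8 and the nitrogen. On the product side I see two molecules, `C=CC` and the four-membered ring `O=C1CNC1=O`.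

Which bonds? C5-C3 breaks. C8-C7 breaks. C7-C3 forms, and that closes the four-membered ring. C8-C5 rises to a double bond. The reacting atoms C3, C5, C8 and C7 make a ring of four atoms at the transition state. I commit to that picture.

How high? The forecaster reasoned that this is a four-centre shuffle of two carbon-carbon single bonds with no hydrogen transfer and no lone pair to help. It reasoned that two ordinary carbon-carbon bonds would have to be almost broken, with only partial repayment expected from the new one. The forecaster thought the carbonyl at C3 and the methyl on C8 would ease this only a little. For this case the calculation gives an 87.3 kcal/mol barrier in electronic energy at B3LYP-D3/TZVP in the gas phase (above the reactant as the data set optimised it on its own). On the height of the barrier: the blind forecast of 75.0 kcal/mol for the barrier in electronic energy at B3LYP-D3/TZVP in the gas phase (above the reactant as the data set optimised it on its own) came out 12.3 kcal/mol too low.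

What does the product side cost? The calculation gives a reaction energy of 42.9 kcal/mol in electronic energy at B3LYP-D3/TZVP in the gas phase (between the molecules of the two sides, each as the data set optimised it on its own). For the way back it gives a reverse barrier of 44.4 kcal/mol in electronic energy at B3LYP-D3/TZVP in the gas phase (above the separate products, each as the data set optimised it on its own).

Now the geometry at the saddle point. The forecaster expected the breaking C5-C3 bond to be stretched beyond real bonding. It reasoned that the forming C7-C3 bond should hold the four-centre array in place and should therefore be the tighter contact of the two. The calculated saddle point shows 1.97 Å for C7-C3 and 2.51 Å for C8-C7 and 1.75 Å for C5-C3 at the transition state. On the forming bond: the forecast of 2.10 Å for C7-C3 came out 0.13 Å too long, which counts as a hit. On the breaking bond next to the ketone: the forecast of 2.25 Å for C5-C3 came out 0.50 Å too long.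

How far has each bond come? I need a definition here: charges are IAO charges and bond orders are Wiberg bond orders in the IAO basis, at B3LYP-D3(BJ)/def2-SVP on the data set's geometries. On the two breaking bonds: C8-C7 has made 80% of its change in bond order at the transition state, and C5-C3 has made 37% of its change in bond order. Set side by side, at the transition state, C8-C7 is further along than C5-C3. For the new bond, C7-C3 has made 53% of its change in bond order at the transition state. The future alkene bond shows a C8-C5 bond order of 1.28.

Where does that place the saddle point? Over the three bonds, on average the three forming and breaking bonds stand at 57% of their change in bond order.

The answer: a barrier of 87.3 kcal/mol in electronic energy at B3LYP-D3/TZVP in the gas phase (above the reactant as the data set optimised it on its own); a central transition state.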